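`CO[C@@:1]1(C)[CH2:7][CH:9]=[N:3]1`

Let us begin with the one bond that has to break, C7-C1, in the reaction we have on the board: `CO[C@@:1]1(C)[CH2:7][CH:9]=[N:3]1>>CO/[C:1](C)=[N:3]\[CH:9]=[CH2:7]`. C7-C9 rises to a double bond, N3-C1 rises to a double bond, and C9-N3 drops to a single bond. As drawn, from left to right, this step is a four-electron ring opening of a 1-azetine. Nothing enters and nothing leaves: the two sides hold the same atoms.

We take it slowly and read the left side of the board. The reactant `CO[C@@:1]1(C)[CH2:7][CH:9]=[N:3]1` is a four-membered ring. Going round it we meet C1, then C7, then C9, then N3, and N3 is joined back to C1. C1 carries the methoxy group and the methyl group and has no hydrogen. C7 is the ring methylene, with two hydrogens. C9 bears one hydrogen and is double-bonded to N3.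

Now the right side. The product `[CH2:7]=[CH:9]/[N:3]=[C:1](/C)OC` is an open chain with no ring left. C1 still carries the methoxy group and the methyl group, and it is double-bonded to N3. N3 is single-bonded to C9, and C9 is double-bonded to C7, which is a methylene end. So the chain of atoms C7, C9, N3, C1 is the same on both sides, and only the link that joins its two ends is gone.

Before we walk the path, two conventions. Barriers are counted from the minimum at the reactant end of the path; unless something else is named they are given in electronic energy, in the gas phase, at B3LYP-D3(BJ)/def2-SVP. By bond order is meant the Wiberg bond order in the IAO basis.

The bond to look at is C7-C1: at 6% of the stretch of the path in which the bonds change the electronic energy at B3LYP-D3(BJ)/def2-SVP in the gas phase is 11.5 kcal/mol above the minimum at the reactant end of the path, with C7-C1 at 1.79 Å (bond order 0.87). C7 and C1 are the two atoms that part. C9 and N3 stand between C7 and C1 in the chain.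

Where does the transition state lie? The transition state comes at 54% of the stretch of the path in which the bonds change. Once more the bond to look at is C7-C1: at 54% of the stretch of the path in which the bonds change the electronic energy at B3LYP-D3(BJ)/def2-SVP in the gas phase is 30.6 kcal/mol above the minimum at the reactant end of the path, with C7-C1 at 2.17 Å (bond order 0.48). The point at 54% of that stretch is not the path's end: its energy stands 44.9 kcal/mol above the minimum at the product end of the path. The calculation gives a -14.3 kcal/mol reaction energy in electronic energy between the minima at the two ends of the path at B3LYP-D3(BJ)/def2-SVP in the gas phase.

How high is the barrier of this step? For the climb we have a barrier of 30.6 kcal/mol in electronic energy above the minimum at the reactant end of the path at B3LYP-D3(BJ)/def2-SVP in the gas phase. Beside it stands a barrier of 34.8 kcal/mol in electronic energy above the minimum at the reactant end of the path at ωB97M-V/def2-TZVP//B3LYP-D3(BJ)/def2-SVP in the gas phase.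

How far has the bond change come at the transition state? Judged by how far the bond change has come at the transition state, 51% (under 40% early, over 60% late), the transition state is central; the per cent of the stretch says where it lies on the way, which is another measure. Along the path the bonds change in one stage.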